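Question: for the step `CC(=O)O/[CH:2]=[CH:9]/[CH:5]=[CH2:6].C[C:8](c1ccccc1)=[S:1]>>CC(=O)O[C@H:2]1[CH:9]=[CH:5][CH2:6][C@:8](C)(c2ccccc2)[S:1]1`, what changes between the two sides at the labelled atoms, and where does the step stand within its class?

An acetoxy group stands on C2, at one end of the diene `CC(=O)O/[CH:2]=[CH:9]/[CH:5]=[CH2:6]`, and C6 at the other end is a methylene; C9 and C5, the two inner carbons, each carry one hydrogen. The diene has its double bonds at C9-C2 and C6-C5, with the single bond C5-C9 between them, and the double bond C9-C2 is drawn with the acetoxy group trans to C5. In the thiocarbonyl compound `C[C:8](c1ccccc1)=[S:1]`, C8 bears a methyl group and a phenyl ring, and its double bond runs to S1. The step drawn here, read from left to right, is a hetero-Diels-Alder reaction of a diene with a thiocarbonyl compound.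

The product side holds one molecule, `CC(=O)O[C@H:2]1[CH:9]=[CH:5][CH2:6][C@:8](C)(c2ccccc2)[S:1]1`, with a six-membered ring made of S1 and the five carbons C2, C9, C5, C6 and C8. Two bonds are new: C6-C8 forms between the methylene end of the diene and the thiocarbonyl carbon, and C2-S1 forms between the acetoxy-bearing end of the diene and the sulfur. C9-C2, C6-C5 and C8-S1 each drop to a single bond. C5-C9 rises to a double bond. On the product side, S1 is bonded to both C2 and C8, and these two carbons are stereocentres, each drawn with a defined configuration.

Both levels are run on one set of geometries, from B3LYP-D3(BJ)/def2-SVP; electronic energies in the gas phase are used throughout; each reaction energy is taken between the separate, relaxed molecules of the two sides. For this step the calculation gives a reaction energy of -31.8 kcal/mol at B3LYP-D3(BJ)/def2-SVP and of -36.7 kcal/mol at ωB97M-V/def2-TZVP: a shift of -4.9 kcal/mol. Within the class, over 160 counted steps, the shift has its median at -3.8 kcal/mol; -5.9 kcal/mol to -1.6 kcal/mol holds eight of ten; this step is among those counted and lies inside that span. With a further step of this class in hand, the estimate of the reaction energy at ωB97M-V/def2-TZVP is the value at B3LYP-D3(BJ)/def2-SVP less 3.8 kcal/mol, with a margin of 2.2 kcal/mol, as far as that span reaches from the median; the margin tells how well the one level can stand in for the other in this class, not how accurate either is; a margin of more than half the median (2.2 kcal/mol on 3.8 kcal/mol) leaves the sign of the shift settled in eight cases of ten and its size open between -5.9 kcal/mol and -1.6 kcal/mol: what carries over is which way, not how far. This step by the rule: -31.8 kcal/mol less 3.8 kcal/mol comes to -35.6 kcal/mol, against -36.7 kcal/mol at ωB97M-V/def2-TZVP; the difference, 1.1 kcal/mol, is inside the margin; if the 3.8 kcal/mol is left out, the gap comes to 4.9 kcal/mol.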